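Given `c1coc([N+:7](=[CH2:4])[CH-:9]/[CH:2]=[CH:3]\[CH3:6])c1>>c1coc([N:7]([CH3:4])/[CH:9]=[CH:2]\[CH:3]=[CH2:6])c1`, which bonds have to be made and broken, and how does this step stand within its class?

The step drawn here, read from left to right, is a [1,6] shift of hydrogen from a methyl group, cis to the dipole on the far carbon of the vinyl group, to the methylene end of a vinyl azomethine ylide, giving an N-methyl-1-aminodiene.

H6-C4 forms and H6-C6 breaks, with H6 passing from C6 to C4. The reactant is a neutral molecule with two formal charges: N7 carries the positive charge and C9 the negative one. N7 is bonded to three carbons: C4 by a double bond, C9 by a single bond, and the carbon of a furan ring next to the ring oxygen by a single bond. C9 bears one hydrogen and joins C2, and C2 and C3 share a double bond, with C9 and C6 cis across it. C4 bears two hydrogens; C6 bears three, H6 among them. On the product side no atom carries a formal charge, and N7 has three single bonds. C4 now bears three hydrogens, and C6 two. N7-C4 drops to a single bond. C2-C9 rises to a double bond, C3-C2 drops to a single bond and C6-C3 rises to a double bond. The diene runs C9, C2, C3, C6, with N7 and C3 cis across C2-C9.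

Reaction energies are differences between the reactant and the product, each at its lowest located minimum; the comparison is of electronic energies in the gas phase; both levels are run on one set of geometries, from B3LYP-D3(BJ)/def2-SVP. From M06-2X/def2-TZVP to ωB97M-V/def2-TZVP this step's reaction energy goes from -31.5 kcal/mol to -32.9 kcal/mol; that is a shift of -1.4 kcal/mol. Within the class, over 127 counted steps, the shift has a median of -1.7 kcal/mol, eight of ten from -2.6 kcal/mol to -1.0 kcal/mol; this step is among those counted and lies inside that span. For a further step of this class, take 1.7 kcal/mol off its reaction energy at M06-2X/def2-TZVP to estimate the one at ωB97M-V/def2-TZVP; 0.9 kcal/mol is the margin, as far as that span reaches from the median; such a margin covers the move from one level to the other and says nothing of the error left at the second; the margin, 0.9 kcal/mol, is more than half of the median's 1.7 kcal/mol: the rule tells which way the reaction energy shifts rather than by how much. This step by the rule: -31.5 kcal/mol less 1.7 kcal/mol comes to -33.2 kcal/mol, against -32.9 kcal/mol at ωB97M-V/def2-TZVP, a gap of 0.3 kcal/mol, inside the margin; without the median shift the two values lie 1.4 kcal/mol apart.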